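Which groups sit on the reacting atoms? The drawing names them: `COc1ccccc1[N+:3]([BH-:6](C)C)=[CH2:2]>>COc1ccccc1[N:3]([B:6](C)C)[CH3:2]`.

The step drawn here, read from left to right, is a hydride shift from boron to carbon in the Lewis adduct of a borane and an imine. The step starts from the Lewis adduct of the borane and the imine, and the B-N bond stays; the saddle point and the path are computed here for that adduct alone, in the gas phase.

What is the molecule on the left? N3 bears a benzene ring, and the ring carbon next to the point of attachment carries a methoxy group. N3 is also joined to B6 and, by a double bond, to C2. C2 is a methylene end: it carries two hydrogens and no other group. B6 carries two methyl groups and H6, its one hydrogen, which gives it four neighbours. The formal charges are plus on N3 and minus on B6, and the molecule as a whole is neutral.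

What is the molecule on the right? It is a neutral molecule with no formal charge on any atom. N3 has three single bonds: to the ring, to B6 and to C2. C2 is a methyl group. B6 has three neighbours: N3 and two methyl carbons.

Which bonds are new, and which are gone? H6-C2 forms at the methylene end. B6-H6 breaks. C2-N3 drops to a single bond.

All energies are electronic energies in the gas phase; a reaction energy is the difference between the reactant and the product, each at its lowest located minimum; one set of geometries, optimised at B3LYP-D3(BJ)/def2-SVP, serves both levels. For this step the calculation gives a reaction energy of -38.0 kcal/mol at B3LYP-D3(BJ)/def2-SVP and of -36.7 kcal/mol at B3LYP-D3(BJ)/def2-TZVP; the shift is +1.3 kcal/mol. Among the 90 steps counted for this class, the median shift is +1.3 kcal/mol and eight of ten fall between +0.9 kcal/mol and +1.6 kcal/mol; this step, one of those counted, lies inside that span. With a further step of this class in hand, the estimate of the reaction energy at B3LYP-D3(BJ)/def2-TZVP is the value at B3LYP-D3(BJ)/def2-SVP plus 1.3 kcal/mol; the margin is 0.4 kcal/mol, as far as that span reaches from the median; the margin tells how well the one level can stand in for the other in this class, not how accurate either is. Worked on this step, -38.0 kcal/mol plus 1.3 kcal/mol makes -36.7 kcal/mol: the value at B3LYP-D3(BJ)/def2-TZVP, to the tenth.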